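`C[C:3](C)=[CH:7]O.[H]/[N:2]=[CH:1]\N`

Look at what sits on the reacting atoms before anything happens. In the enol, C3 carries two methyl groups, and C7, its partner in the carbon-carbon double bond, carries a hydroxyl group and a hydrogen. In formamidine, C1 carries an amino group and a hydrogen, and N2, at the other end of the carbon-nitrogen double bond, carries a hydrogen. Here is the reaction as drawn: `C[C:3](C)=[CH:7]O.[H]/[N:2]=[CH:1]\N>>C[C:3]1(C)[C@@H:7](O)[NH:2][C@H:1]1N`. The steps classed with this one are steps that start from two molecules, taken from a public data set and computed anew; they share one pattern of bonds with it: a carbon-carbon bond forms, a carbon-nitrogen bond forms, a carbon-carbon double bond becomes a single bond and a carbon-nitrogen double bond becomes a single bond. The class takes in which changing bonds share an atom and leaves out all else in a structure; in size the members go up to 10 non-hydrogen atoms.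

Which bonds change in this step? The two molecules join at both ends of their double bonds. C3 meets C1, and C3-C1 forms. C7 meets N2, and C7-N2 forms. C3-C7 drops to a single bond, and C1-N2 drops to a single bond. What do the reacting atoms look like at the saddle point? C3, C1, N2 and C7 form a ring of four atoms there. And what comes out? The product is an azetidine, with a new four-membered ring of three carbons and one nitrogen. Each reacting atom now has single bonds alone: C3 is a carbon with no hydrogen, C1 and C7 are drawn as stereocentres, and N2 stands between the carbon bearing the amino group and the carbon bearing the hydroxyl group.

On geometries from B3LYP-D3(BJ)/def2-SVP throughout: electronic energies in the gas phase, with barriers from the separated molecules. At B3LYP-D3(BJ)/def2-SVP this step's barrier is 51.0 kcal/mol, at ωB97M-V/def2-TZVP 55.2 kcal/mol: a move by +4.2 kcal/mol. Its class, 85 steps computed alike, has a median of +2.7 kcal/mol for that change, with eight of ten from +1.2 kcal/mol to +4.6 kcal/mol: this step lies inside that span. For a next step of this class computed alike, add the class's median to its barrier at B3LYP-D3(BJ)/def2-SVP and allow 1.9 kcal/mol either way for the barrier at ωB97M-V/def2-TZVP: eight of ten or more of the counted steps lay inside. If nothing is added, this step's barrier at B3LYP-D3(BJ)/def2-SVP is 4.2 kcal/mol off the one at ωB97M-V/def2-TZVP; the sum with the median, 53.7 kcal/mol, is 1.5 kcal/mol off, within the allowance. This step is one of the 85 steps counted.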